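`C[C:1]1=[CH:4]C[CH:3]=[CH:6]1.C[C:7]#[C:2]C#N`

Let's take this pair slowly. What stays the same in both reactions? The partner stays, `C[C:7]#[C:2]C#N`, with its triple bond between C7 and C2, C7 carrying a methyl group and C2 a cyano group. The ring frame stays too: a five-membered ring with double bonds between C1 and C4 and between C6 and C3, C1 bonded to C6, and a methylene carbon bridging C3 and C4. Take the methyl reaction as drawn: `C[C:1]1=[CH:4]C[CH:3]=[CH:6]1.C[C:7]#[C:2]C#N>>C[C:1]1=[CH:6][C@H:3]2C[C@@H:4]1[C:2](C#N)=[C:7]2C`. You can read the bond changes off that drawing: C4-C2 forms, C3-C7 forms, C1-C6 rises to a double bond, C2-C7 drops to a double bond, C4-C1 drops to a single bond, and C6-C3 drops to a single bond.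

What is changed? One group, the one on C1: the methyl member starts from `C[C:1]1=[CH:4]C[CH:3]=[CH:6]1`, the cyano member from `N#C[C:1]1=[CH:4]C[CH:3]=[CH:6]1`. C1 takes part in neither new bond, but it is bonded to C4, so the group sits next to an atom that forms one. Carry two questions along. What does the swap do to the barrier? And what does it do to each new bond at the transition state?

Start with the energy. Energies are given in electronic energy at ωB97M-V/def2-TZVP//B3LYP-D3(BJ)/def2-SVP in the gas phase and a barrier is counted from the separated molecules, unless something else is named. In the calculation, from the methyl member to the cyano member the barrier in electronic energy above the separated molecules at ωB97M-V/def2-TZVP//B3LYP-D3(BJ)/def2-SVP in the gas phase goes up by 1.6 kcal/mol, from 18.4 kcal/mol to 20.0 kcal/mol. For comparison, the barrier in electronic energy above the separated molecules at B3LYP-D3(BJ)/def2-SVP in the gas phase for the cyano member, 15.4 kcal/mol, is higher than that for the methyl member, 13.5 kcal/mol.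

Now look at the transition states. For the bond changes that come up, the bond orders are of Wiberg's kind, in the IAO basis, at B3LYP-D3(BJ)/def2-SVP. The group stands on C1, and C1 is bonded to C4. The bond to ask about next is C4-C2. How long is it in each member? C4-C2 at the transition state of the methyl member, 2.37 Å, is longer than that bond at the transition state of the cyano member, 2.30 Å. Now go round the ring the other way: C1 is bonded to C6, and C6 to C3. What about C3-C7? C3-C7 at the transition state of the methyl member, 2.15 Å, is shorter than that bond at the transition state of the cyano member, 2.20 Å.

Next, set the two new bonds against each other inside each member. Which distance is the shorter? In the methyl reaction, C4-C2 at the transition state of the methyl member, 2.37 Å, is longer than C3-C7, 2.15 Å. Turn to the cyano reaction, and C3-C7 at the transition state of the cyano member, 2.20 Å, is shorter than C4-C2, 2.30 Å. Where do the two saddle points stand on the path? The transition state is early in both members, and the two members are about the same in the share of its change in bond order that C4-C2 has made and the share of its change in bond order that C3-C7 has made, all at the transition state.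

Where does each reaction end? The methyl member closes to `CC1=C[C@H]2C[C@@H]1C(C#N)=C2C`, the cyano member to `CC1=C(C#N)[C@H]2C[C@@H]1C=C2C#N`. For these end points, the reaction energy in electronic energy between the separate, relaxed molecules of the two sides at ωB97M-V/def2-TZVP//B3LYP-D3(BJ)/def2-SVP in the gas phase for the cyano member, -37.2 kcal/mol, is higher than that for the methyl member, -39.1 kcal/mol.

Now back to the transition states. Does the C4-C2 distance at the transition state go along with the barrier in this pair?

In this pair the lower barrier in electronic energy above the separated molecules at ωB97M-V/def2-TZVP//B3LYP-D3(BJ)/def2-SVP in the gas phase goes with the longer C4-C2 distance at the transition state.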